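On seeing `[CH:7]#[C:6]C[C@@]1([C@H]([C@@H](O[C@@H]1CO)n1ccc(=O)[nH]c1=O)O)O.c1([N:8]=[N+:3]=[N-:9])ccc(cc1)OC>>c1cn(c([nH]c1=O)=O)[C@@H]1O[C@@H]([C@@](C[c:6]2[n:8](-c3ccc(cc3)OC)[n:3][n:9][cH:7]2)(O)[C@H]1O)CO`, the forecaster thought of an aryl azide adding thermally across a terminal alkyne with no metal present. As drawn, the step is a cycloaddition of an azide to a terminal alkyne that gives the 1,5-triazole. Reading the drawing: C6 carries the methylene that runs to the sugar ring, C7 carries only hydrogen, N8 carries the anisyl ring, and N9 is the terminal nitrogen of the azide. C7-N9 and C6-N8 form.

The forecaster saw the structures, the changing bonds, the method and what was asked, but no number. The forecaster judged the alkyne essentially unactivated, with the methylene separating it from the sugar and its hydroxyl groups. It thought the para-methoxy group would make the azide slightly more electron-rich, and it expected that to do little with such a neutral partner. The forecaster reasoned that the cost would come mainly from bending both the azide and the alkyne out of linearity. The forecaster pictured contacts between the aryl ring and the uracil and between the partners and the sugar hydroxyls. It expected the partners to give up some of that binding at the transition state, and that should push the barrier up a little. The forecaster thought the arrangement with both substituents on neighbouring ring atoms would add slightly more. The forecaster concluded with a single figure for the barrier.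

The forming bonds got their own reasoning. It reasoned that neither end of C7-N9 carried a substituent and that N9 held considerable electron density, so that bond should be the shorter one. The forecaster argued that C6-N8 joined two substituted centres, and that contact between the aryl ring and the propargylic chain should hold it back. The forecaster concluded with a figure for each length.

Now the calculation. One convention comes first: the measure is gas-phase electronic energy, from the partners' complex. The neural network potential OrbMol v2 gave geometries and energies. The potential imitates ωB97M-V with def2-TZVPD. Geometries and energies both include a correction from a small network taught on like steps at the potential's target DFT level.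

The calculation yields an activation barrier of 26.5 kcal/mol. The blind guess of 23.0 kcal/mol for the barrier turned out 3.5 kcal/mol too low. The start is one located arrangement of the partners, in one conformer, which need not be the lowest.

The whole step comes with an energy of reaction of -63.2 kcal/mol between the path's two minima.

Next, the bonds. For what comes now, bond orders (Wiberg) and charges come from GFN2-xTB. The two forming bonds show a C7-N9 bond order of 0.32 at the saddle point and a C6-N8 bond order of 0.23. The alkyne and the azide appear with a C7-C6 bond order of 2.55, an N8-N3 bond order of 1.44 and an N3-N9 bond order of 2.05.

Then the lengths. The finished ring has C7-N9 of length 1.35 Å at the product end of the path and C6-N8 at 1.36 Å at the end of the path. The computed saddle point shows C7-N9 measuring 2.06 Å at the saddle, and the forecast of 1.98 Å for C7-N9 ended up 0.08 Å too short. On the other new bond, the same structure has a C6-N8 separation of 2.21 Å at the saddle; the forecast of 2.22 Å for C6-N8 turned out 0.01 Å too long.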